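As drawn in `COC(=O)c1ccc([C:7]2=[CH:1][C:6](=O)[C@H:9]2C)cc1>>COC(=O)c1ccc(/[C:7]([CH:1]=[C:6]=O)=[CH:9]/C)cc1`, a methyl group and one hydrogen sit on C9, the stereogenic ring carbon next to the carbonyl carbon C6. C6 bears the ketone oxygen and has C1 as its other ring neighbour. C1 bears one hydrogen and is doubly bonded to C7. C7 is bonded to C9 and bears a benzene ring, whose para position carries a methyl ester group. The reactant is a ketone with a four-membered carbon ring made of C7, C1, C6 and C9. This ring contains one carbon-carbon double bond, and the aryl group stands directly on it. The reaction takes place at one single bond of the ring: C6-C9 breaks, and the ring opens to a chain. In the same step C1-C7 drops to a single bond, while C7-C9 and C6-C1 each rise to a double bond. The product is an open-chain ketene: C6 now bears two double bonds, one to C1 and one to oxygen, and C9 has become an alkene carbon, no longer a stereogenic ring atom.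

40 reactions that we have computed ourselves make up a card (the numbers of one class's reactions, counted together) of this reaction's class: each is, as drawn, an electrocyclic ring opening of a cyclobutenone to a vinylketene; these reactions all start from a 4-methylcyclobutenone with a group at position 3; for each the path counted is the one that forms the new stereogenic double bond in the (E) form. At ωB97M-V/def2-TZVP//B3LYP-D3(BJ)/def2-SVP in the gas phase, all energies are electronic; a barrier counts from the minimum at the reactant end of the path. The card's barriers: median 31.4 kcal/mol; eight in ten from 28.8 kcal/mol to 32.1 kcal/mol. Tried on its own members, each left out in turn, the median of the others misses the calculated barrier by 1.0 kcal/mol on the mean; 78% of these estimates lie within two kcal/mol. For this reaction, left out of the count, the card says 31.4 kcal/mol. The barrier that the calculation finds for this reaction is 31.4 kcal/mol. Held against the range that eight in ten of the card's barriers fill, this barrier lies inside it. The estimate meets the calculated barrier to the tenth; the card's mean error is 1.0 kcal/mol. At the saddle point, eight of ten of the card's reactions show C6-C9 at 2.09 Å to 2.14 Å; estimate 2.11 Å, calculation 2.11 Å.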